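The drawn reaction, `C[N-:9][N+:1]#[C:8]c1cccc(Cl)c1.CS(=O)(=O)[C:3]#[N:6]>>CS(=O)(=O)[c:3]1[n:9](C)[n:1][c:8](-c2cccc(Cl)c2)[n:6]1`, places a methyl group on N9, a chlorophenyl ring on C8 and a methylsulfonyl group on C3, while N1 and N6 carry no substituent. As drawn, from left to right, this step is a 1,3-dipolar cycloaddition of a nitrile imine to a cyano group. Partner A is `C[N-:9][N+:1]#[C:8]c1cccc(Cl)c1`, which bears N1, C8 and N9, and partner B is `CS(=O)(=O)[C:3]#[N:6]`, which bears C3 and N6. In partner A, C8 and N9 are the two ends of a three-atom chain with N1 in the middle; N9 bears a formal negative charge and N1 a formal positive one. In partner B, C3 and N6 are the two atoms of the cyano group, and C3 is bonded to the sulfur. Two new bonds must form, C8-N6 and N9-C3. The product is drawn with a five-membered ring. No bond breaks outright: C8-N1 and N6-C3, drawn as triple bonds in the partners, both stand in that ring.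

Several questions remain open. Which partner supplies electrons to the other? How far apart are the reacting atoms at the saddle point, and how far has each bond changed there? How high is the barrier, and where does the step end?

The frontier orbitals bear on the direction of electron flow: the gap from the HOMO of partner B to the LUMO of partner A at B3LYP-D3(BJ)/def2-SVP, 7.5 eV, is larger than the gap from the HOMO of partner A to the LUMO of partner B at B3LYP-D3(BJ)/def2-SVP, 4.7 eV. In what comes next, the charges are IAO charges and the bond orders are of Wiberg's kind, in the IAO basis, at B3LYP-D3(BJ)/def2-SVP. Charge moves in one direction: partner A has given up 0.22 e of charge at the transition state. The optimised saddle point shows C8-N6 at 2.50 Å and N9-C3 at 2.13 Å at the transition state. The finished ring has C8-N6 at 1.37 Å at the product end of the path and N9-C3 at 1.35 Å. C8-N6 stands at 10% of its change in bond order at the transition state, and N9-C3 stands at 17% of its change in bond order. The two former triple bonds show a bond order of 2.16 for C8-N1 and a bond order of 2.64 for N6-C3. The saddle point is early.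

What does it cost to reach this point? For the energies, here the level is ωB97M-V/def2-TZVP//B3LYP-D3(BJ)/def2-SVP in the gas phase, energies are told in free energy (low modes after Grimme, 1 atm) and a barrier is measured from the complex of the two partners, save where something else is named. The calculation gives a 4.9 kcal/mol barrier in free energy (low modes after Grimme, 1 atm) above the complex of the two partners at ωB97M-V/def2-TZVP//B3LYP-D3(BJ)/def2-SVP in the gas phase. The step ends with a reaction energy that comes to -86.9 kcal/mol in free energy (low modes after Grimme, 1 atm) between the minima at the two ends of the path at ωB97M-V/def2-TZVP//B3LYP-D3(BJ)/def2-SVP in the gas phase.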